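`[Pd+:4](<-[OH:5][B-:1]1([c:2]2ccc(F)cc2)OCCO1)([c:6]1ncc(N2CCCNCC2)cc1O)<-[P:3](C1CCCCC1)(C1CCCCC1)C1CCCCC1`

Begin with the groups next to the metal. Around the palladium, Pd4, you find the phosphorus P3, the pyridine carbon C6 and the oxygen O5, which leads on to boron. Here is the whole step: `[Pd+:4](<-[OH:5][B-:1]1([c:2]2ccc(F)cc2)OCCO1)([c:6]1ncc(N2CCCNCC2)cc1O)<-[P:3](C1CCCCC1)(C1CCCCC1)C1CCCCC1>>[Pd:4]([c:2]1ccc(F)cc1)(<-[P:3](C1CCCCC1)(C1CCCCC1)C1CCCCC1)(<-[OH:5][B:1]1OCCO1)[c:6]1c(cc(cn1)N1CCCNCC1)O`.

The drawing shows a transmetalation from a bound boronate. Pd4 carries tricyclohexylphosphine through P3. The pyridine ring reaches Pd4 through C6, a carbon with the ring nitrogen on one side and a hydroxyl-bearing carbon on the other. Opposite C6 on that ring hangs a saturated ring with two nitrogens, attached by one of them.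

And boron? B1 holds four groups: O5, the two oxygens of an ethylene glycol ring, and C2 of a fluorophenyl ring, with the fluorine opposite C2. O5 carries a hydrogen and gives both electrons of its bond to the metal, which makes it the link between Pd4 and B1. The drawing puts a positive charge on Pd4 and a negative charge on B1, and the end form carries no charge at all.

Which group moves? The fluorophenyl ring travels, while O5 stays on both Pd4 and B1. The bond Pd4-C2 is completed, and C2-B1 is lost. Both geometries and energies rest on a neural network potential, OrbMol v2.

The drawing leaves three questions open. How far is C2 from Pd4 before the step begins, what shape does the metal take on the way, and what does the journey cost?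

Take the first. C2 already touches Pd4 at the start, though the drawing shows no bond between the two. Pd4-C2 goes from 2.34 Å at the start to 2.16 Å in the transition structure and to 2.05 Å at the end. C2-B1 passes from 1.64 Å at the start to 2.05 Å in the transition state. The potential imitates ωB97M-V/def2-TZVPD.

Now look at the bonds that stay in place. Pd4-C6 is 1.97 Å in the transition state, against 1.96 Å at the start and 1.96 Å at the end. Pd4-P3 goes from 2.27 Å at the start to 2.32 Å at the saddle point and to 2.39 Å at the end.

And the shape? At the transition state the four atoms on Pd4 pair off, C2 across from P3 and O5 across from C6. At the saddle point the angle P3-Pd4-C2 is 177°, at the end 174°. At the transition state the angle C6-Pd4-C2 comes to 86°; it is 102° at the start and 83° at the end. Only this step of the coupling was computed, starting from the bound boronate.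

What, then, does the journey cost? Energies are gas-phase electronic energy, measured from the starting form. You pay a climb of 12.7 kcal/mol to the saddle point. A single starting conformer stands behind the barrier. Counted from the start, the final form is 2.4 kcal/mol higher. From the end form you face a barrier of 10.3 kcal/mol for the way back.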